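`COc1ccc(/[CH:7]=[CH:5]/[CH2:4][O:1][C:8](SC)=[S:6])cc1`

Six atoms, O1, C8, S6, C7, C5 and C4, make up the ring in which the bonds change. The chain runs from S6 through C8 and O1 to C4, then on through C5 to C7, and the ring closes where S6 meets C7. The reaction as drawn is `COc1ccc(/[CH:7]=[CH:5]/[CH2:4][O:1][C:8](SC)=[S:6])cc1>>COc1ccc([C@@H:7]([CH:5]=[CH2:4])[S:6][C:8](SC)=[O:1])cc1`.

As drawn, from left to right, this step is a [3,3] rearrangement of an O-allylic thiono compound to the S-allylic thiolo compound, drawn as one step.

In the left-hand structure, C8 bears O1, a doubly bonded S6 and a methylthio group, while C7 carries the para-methoxyphenyl ring and a double bond to C5. In the right-hand structure, C8 keeps its methylthio group and bears a doubly bonded O1 and a singly bonded S6. There, C7 holds S6, the aryl ring, C5 and one hydrogen and is drawn as a stereocentre, and C4 is a methylene end doubly bonded to C5. Reading the two structures side by side, S6-C7 forms and O1-C4 breaks. Within the same ring, C5-C7 drops to a single bond, C4-C5 rises to a double bond, S6-C8 drops to a single bond and C8-O1 rises to a double bond.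

The setting, unless another is named: electronic energy, B3LYP-D3(BJ)/def2-SVP, the gas phase, with a barrier measured from the minimum at the reactant end of the path. This step's numbers are for its boat transition state. The bond orders are of Wiberg's kind, in the IAO basis.

The atoms to watch are S6 and C7, along with O1 and C4. 26% of the way along the stretch of the path in which the bonds change, the electronic energy at B3LYP-D3(BJ)/def2-SVP in the gas phase lies 21.8 kcal/mol above the minimum at the reactant end of the path; S6-C7 measures 2.84 Å (bond order 0.16), O1-C4 measures 1.98 Å (0.38).

Where does the transition state lie? The transition state comes at 32% of the stretch of the path in which the bonds change.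

How high does it stand? For this saddle point, the calculation finds a barrier of 22.1 kcal/mol above the minimum at the reactant end of the path, in electronic energy at B3LYP-D3(BJ)/def2-SVP in the gas phase. Beside that figure stands a barrier of 28.4 kcal/mol above the minimum at the reactant end of the path, in electronic energy at ωB97M-V/def2-TZVP//B3LYP-D3(BJ)/def2-SVP in the gas phase.

How far apart do S6 and C7, and O1 and C4, stand at the transition state? 32% of the way along the stretch of the path in which the bonds change, the electronic energy at B3LYP-D3(BJ)/def2-SVP in the gas phase lies 22.1 kcal/mol above the minimum at the reactant end of the path; S6-C7 measures 2.80 Å (bond order 0.20), O1-C4 measures 2.08 Å (0.28).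

Which of the two bonds has come further by then? O1-C4 is further along than S6-C7 at the transition state.

And what kind of transition state is this, judged across the bond changes? Judged by how far the bond changes have come at the transition state, 45% on average (under 40% early, over 60% late), the transition state is central; the per cent of the stretch says where it lies on the way, which is another measure.

Do the two bonds change together or one after the other? Along the path O1-C4 changes before S6-C7, and along the path the bonds change in one stage. Each bond has its own mark on the stretch: O1-C4 is half changed at 22% of the stretch of the path in which the bonds change, and S6-C7 is half changed at 61% of that stretch.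

Attention now returns to S6-C7 and O1-C4 once more. 97% of the way along the stretch of the path in which the bonds change, the electronic energy at B3LYP-D3(BJ)/def2-SVP in the gas phase lies 10.1 kcal/mol above the minimum at the reactant end of the path; S6-C7 measures 2.04 Å (bond order 0.81), O1-C4 measures 2.76 Å (0.01).

At 97% of that stretch the path is not yet at its end: the energy there lies 13.2 kcal/mol above the minimum at the product end of the path. The calculation gives a reaction energy that comes to -3.1 kcal/mol between the minima at the two ends of the path, in electronic energy at B3LYP-D3(BJ)/def2-SVP in the gas phase.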